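Start with what sits on the reacting atoms in this reaction: `COC(=O)[CH:3]=[N+:5]=[N-:9].C[C:7]#[C:4]C>>COC(=O)[C@@H:3]1[N:5]=[N:9][C:4](C)=[C:7]1C`. C3 carries one hydrogen and a methyl ester group, whose carbonyl carbon is bonded straight to C3. C3 is also bonded to N5, and N5 to the end nitrogen N9, so the diazo unit runs C3, N5, N9 as a chain. As drawn, N5 bears the formal plus charge and N9 the formal minus charge. The alkyne `C[C:7]#[C:4]C` has C7 and C4 joined by the triple bond, and each of these two carbons bears one methyl group. Next to C3, then, stands the carbonyl carbon of the ester; next to C7 and C4 stand methyl carbons.

The step drawn here, read from left to right, is a 1,3-dipolar cycloaddition of a diazo compound to an alkyne.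

Two bonds form, C3-C7 and N9-C4. Drawn on the right, `COC(=O)[C@@H:3]1[N:5]=[N:9][C:4](C)=[C:7]1C` is a ring of five atoms: C3, N5, N9, C4 and C7. C3 keeps its hydrogen and its ester group there, and C4 and C7 keep their methyl groups. C3 is the only ring atom with a hydrogen on it, and N5 and N9 carry no group at all. C3-N5 drops to a single bond. C7-C4 is drawn as a triple bond on the left and as a double bond on the right.

By bond order is meant the Wiberg bond order in the IAO basis. Here the level is B3LYP-D3(BJ)/def2-SVP in the gas phase, energies are told in electronic energy and a barrier is measured from the complex of the two partners, save where something else is named. Along the path the bonds change in one stage.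

Look at C3-C7 and N9-C4: once 1% of the stretch of the path in which the bonds change lies behind, the electronic energy at B3LYP-D3(BJ)/def2-SVP in the gas phase has come to 15.8 kcal/mol above the complex of the two partners; C3-C7 measures 2.64 Å (bond order 0.05), N9-C4 measures 2.55 Å (0.06).

Where on the path does the transition state lie? The transition state lies at 33% of the stretch of the path in which the bonds change.

How high is the climb to it? In the calculation the climb comes out as a 25.5 kcal/mol barrier in electronic energy above the complex of the two partners at B3LYP-D3(BJ)/def2-SVP in the gas phase. Beside it stands a 27.4 kcal/mol barrier in electronic energy above the complex of the two partners at ωB97M-V/def2-TZVP//B3LYP-D3(BJ)/def2-SVP in the gas phase.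

How far have the two forming bonds come at the transition state? The two forming bonds have made 28% of their change in bond order at the transition state, on average: by that measure (under 40% early, over 60% late) it is early; where it lies on the way, in per cent of the stretch, is another measure.

Now read C3-C7 and N9-C4 once more: once 99% of the stretch of the path in which the bonds change lies behind, the electronic energy at B3LYP-D3(BJ)/def2-SVP in the gas phase has come to 28.4 kcal/mol below the complex of the two partners; C3-C7 measures 1.56 Å (bond order 0.96), N9-C4 measures 1.52 Å (1.01).

At 99% of that stretch the path is not yet at its end: the energy there lies 8.2 kcal/mol above the minimum at the product end of the path. For the step the calculation gives a reaction energy of -36.6 kcal/mol in electronic energy between the minima at the two ends of the path at B3LYP-D3(BJ)/def2-SVP in the gas phase.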